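Which groups sit on or next to the reacting atoms in `C/[N:9]=[N+:3](\C)[N-:1]c1ccccc1Cl.Cl[C:5]#[CH:7]>>C[N:9]1[N:3](C)[N:1](c2ccccc2Cl)[CH:7]=[C:5]1Cl`? N9 bears a methyl group, and its neighbour N3 bears a second one. N1 bears a phenyl ring, and that ring carries a chlorine atom on the carbon beside the one bound to N1. On the alkyne, C5 bears chlorine and C7 bears hydrogen.

The step drawn here, read from left to right, is a 1,3-dipolar cycloaddition of an azimine to an alkyne.

How is each molecule built as drawn? The azimine is a chain of three nitrogen atoms with N3 in the middle. N9 is doubly bonded to N3, and N3 is singly bonded to N1. N3 carries the formal positive charge and N1 the formal negative charge. The alkyne is a short molecule of two carbon atoms, with C5 and C7 joined by a triple bond.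

Which bonds change? The two ends of the nitrogen chain each meet one alkyne carbon. N9-C5 is a new bond, joining the methyl-bearing nitrogen to the chlorine-bearing carbon. N1-C7 is a new bond, joining the aryl-bearing nitrogen to the hydrogen-bearing carbon. N9-N3 drops to a single bond, and C5-C7 drops to a double bond. N3-N1 is drawn as a single bond on both sides of the arrow.

What is new in the product? It is a five-membered ring of three nitrogen atoms and two carbon atoms, and it carries no formal charges as drawn. C5 now bears chlorine on a ring double bond, with hydrogen on C7 at its other end.

Both barriers are electronic energies in the gas phase, counted from the separated molecules, on geometries from B3LYP-D3(BJ)/def2-SVP. Between M06-2X/def2-TZVP and ωB97M-V/def2-TZVP this step's barrier moves by -1.4 kcal/mol: from 23.0 kcal/mol to 21.6 kcal/mol. Eight of ten of the 255 steps of its class computed alike show a move between -1.7 kcal/mol and -0.2 kcal/mol, with a median of -0.9 kcal/mol: this step lies inside that span. For a next step of this class computed alike: add the class's median to the barrier at M06-2X/def2-TZVP and allow for 0.8 kcal/mol: so near the sum came to the barrier at ωB97M-V/def2-TZVP in eight of ten or more of these steps. For this step the sum is 22.1 kcal/mol and the barrier at ωB97M-V/def2-TZVP 21.6 kcal/mol: 0.5 kcal/mol apart, within the allowance.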